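`C[C:7](C)=[O+:9][O-:6].[OH2:1]>>C[C:7](C)([O:9][OH:6])[OH:1]`

`ClC[C:7](CCl)=[O+:9][O-:6].[OH2:1]>>ClC[C:7](CCl)([O:9][OH:6])[OH:1]`

The pair shown is made of two reactions of a single class: from left to right as drawn, an addition of the O-H bond of a single water or alcohol molecule across a carbonyl oxide, computed in the gas phase each time.

The reacting atoms and the water partner are common to both reactions. On the left-hand side of each stand two molecules: a carbonyl oxide, whose C7 is doubly bonded to the positively charged O9, itself bonded to the negatively charged O6, and water, with O1 bonded to H1. On the right-hand side of each stands one uncharged molecule, in which C7 bears O1 and O9, and O6 bears the former H1. Two bonds are new there, C7-O1 and O6-H1; O1-H1 is gone, and C7-O9 drops to a single bond. The one change of group lies on the two carbons next to C7: the hydrogen member has a methyl group in each of these places, the chloro member a chloromethyl group. On both sides of the reaction, each chlorine stands on a carbon next to C7, and none stands on an atom whose bonds change.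

Lower means further towards the negative; at 1.0 kcal/mol or less apart, two reaction energies are too close to call; one definition serves both members: right-hand side less left-hand side, taken between the separate, relaxed molecules of the two sides; the level B3LYP-D3(BJ)/def2-SVP and the gas phase are common to the four reaction energies; the four numbers rest on the structures optimised at B3LYP-D3(BJ)/def2-SVP, on which the harmonic frequencies are computed at the same level; each free energy is that of ideal gases at 1 atm and 298.15 K; both reactions join two molecules into one; the entropy lost with the free motion of two molecules enters only the free energy, with a plus sign.

The hydrogen member has a reaction energy of -44.1 kcal/mol in electronic energy, the chloro member one of -50.0 kcal/mol; the two differ by 5.9 kcal/mol, with the chloro member the lower.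

In free energy the hydrogen member shows a reaction energy of -29.1 kcal/mol, the chloro member one of -34.9 kcal/mol, so that the chloro member lies 5.8 kcal/mol lower.

The chloro member's reaction energy less the hydrogen member's equals the energy of an exchange on paper, in which the chloro member's reaction runs forwards and the hydrogen member's backwards.

Between electronic energy and free energy the shifts in reaction energy are +15.0 kcal/mol for the hydrogen member, +15.1 kcal/mol for the chloro member; with its sign, the difference is -5.9 kcal/mol before and -5.8 kcal/mol after the change, 0.1 kcal/mol apart.

In this class, where 132 pairs of 95 reactions are counted, this change of the kind of energy shifts a reaction energy by 15.4 kcal/mol and the difference within a pair by 0.7 kcal/mol, median sizes; in eight pairs out of ten the difference changes by at most 1.6 kcal/mol; a lower member is named in electronic energy in 87 pairs; in free energy that member stays lower in 79, gives way in 1, and the call is too close in 7; that count includes this pair.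

If the pair is a new one of this class, the difference in electronic energy serves as the estimate in free energy, to within 1.6 kcal/mol eight times out of ten; the ranking is kept in 79 of 87 ranked pairs; the 0.7 kcal/mol of a difference compares with 15.4 kcal/mol for a reaction energy on its own: at least double; the accuracy of the harmonic treatment is not what these counts test.

This pair's own difference changes by 0.1 kcal/mol between the two settings, within the rule's 1.6 kcal/mol; the ranking is the same both times: the chloro member lies lower in electronic energy and in free energy.

How often such an estimate holds was counted on some computed cases of the class; for further cases it may hold less often.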